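`C[C:4](C)=[N+:6]=[N-:7].CC[C:9]#[C:2]C>>CC[C:9]1=[C:2](C)[N:7]=[N:6][C:4]1(C)C`

`C[C:4](C)=[N+:6]=[N-:7].C[C:2]#[C:9]C(F)(F)F>>C[C:4]1(C)[N:6]=[N:7][C:2](C)=[C:9]1C(F)(F)F`

The two reactions shown share their class: either one, taken from left to right as drawn, is a 1,3-dipolar cycloaddition of a diazo compound to an alkyne.

Both reactions start from the same diazo compound: C4 carries two methyl groups and is joined to N6, with N7 at the end of the chain, N6 drawn with a plus charge and N7 with a minus charge. In the ethyl member and the trifluoromethyl member alike, that molecule stands on the left-hand side beside an alkyne whose triple bond joins C2 and C9, with a methyl group on C2. On the right-hand side each member has one molecule, built around a ring of five atoms: C4, N6, N7, C2 and C9. The right-hand side has two bonds that the left-hand side lacks: C4-C9 and N7-C2 form. No atom is split off. C4-N6 drops to a single bond, and C9-C2 drops from a triple to a double bond; the formal charges on N6 and N7 are gone. The one change of group is on C9: the ethyl member carries an ethyl group there, the trifluoromethyl member a trifluoromethyl group. On both sides of each reaction that group sits directly on C9, one of the atoms whose bonds change.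

The level B3LYP-D3(BJ)/def2-SVP and the gas phase are common to the four reaction energies; neither kind of energy has structures of its own: structures and harmonic frequencies are those of B3LYP-D3(BJ)/def2-SVP; two reaction energies within 1.0 kcal/mol of each other are too close to call; otherwise the more negative one is named as the lower; right-hand side less left-hand side, taken between the separate, relaxed molecules of the two sides: that is either member's reaction energy; free energy is meant at 298.15 K, with each molecule as an ideal gas at 1 atm; where two molecules become one, the free motion of two is traded for vibration in one, and the entropy so lost puts the reaction energy in free energy above the electronic one.

In electronic energy the ethyl member shows a reaction energy of -54.7 kcal/mol, the trifluoromethyl member one of -60.1 kcal/mol: a difference of 5.4 kcal/mol, and the trifluoromethyl member lies lower.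

In free energy, -35.1 kcal/mol is computed as the reaction energy of the ethyl member, -42.2 kcal/mol as that of the trifluoromethyl member: the trifluoromethyl member is lower in reaction energy by 7.1 kcal/mol.

On paper, the trifluoromethyl member's reaction forwards and the ethyl member's backwards add up to an exchange, whose energy is the trifluoromethyl member's reaction energy less the ethyl member's.

As the kind of energy changes, the ethyl member's reaction energy shifts by +19.6 kcal/mol, the trifluoromethyl member's by +17.9 kcal/mol; with its sign, the difference is -5.4 kcal/mol before and -7.1 kcal/mol after the change, 1.7 kcal/mol apart.

From 491 reactions of this class 566 pairs were formed and counted: a pair's difference changes by a median of 0.6 kcal/mol, against 17.7 kcal/mol for a reaction energy alone, both as sizes; in eight pairs out of ten the change is 1.3 kcal/mol or less; a lower member can be named in electronic energy in 448 pairs: in free energy the same member is lower in 392, the other in none, and the call is too close in 56; this pair is one of the pairs counted for the class.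

If a pair is a new one of this class, take the difference in free energy to be its value in electronic energy: within 1.3 kcal/mol of that value eight times out of ten; of the 448 ranked pairs the ranking survives in 392; single reaction energies are shifted at least twice as much, 17.7 kcal/mol against 0.6 kcal/mol in the median; the counts compare one setting with the other and give no verdict on the harmonic treatment.

For this pair the rule is off by 1.7 kcal/mol, a miss outside the 1.3 kcal/mol that covers eight pairs in ten; and the trifluoromethyl member keeps the lower reaction energy from electronic energy to free energy.

How often such an estimate holds was counted on some computed cases of the class; for further cases it may hold less often.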